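`CC/[CH:4]=[N+:8](/C)[O-:5].C[C:3]#[C:1]C(F)(F)F`

The ring to watch has five atoms, C4, N8, O5, C3 and C1, labelled here on the trifluoromethyl case: `CC/[CH:4]=[N+:8](/C)[O-:5].C[C:3]#[C:1]C(F)(F)F>>CC[C@@H:4]1[N:8](C)[O:5][C:3](C)=[C:1]1C(F)(F)F`. C4-C1 forms, O5-C3 forms, and that closes the ring. C4-N8 drops to a single bond. C1-C3 is drawn triple on the left and double on the right. The formal plus on N8 and the formal minus on O5 are gone in the drawn product. All four members use the same three-atom partner, `CC/[CH:4]=[N+:8](/C)[O-:5]`, which brings C4, N8 and O5, with an ethyl group on C4 and a methyl group on N8. In all four the reacting atoms form a ring of five at the transition state.

The other partner is where the members part ways. Its triple bond supplies C1 and C3. C3 carries a methyl group in all four. C1 carries the group that varies: the trifluoromethyl group in `CC#CC(F)(F)F`, the methoxy group in `CC#COC`, the methylthio group in `CC#CSC` and the hydroxymethyl group in `CC#CCO`. So the change sits directly on a reacting atom, on the carbon that ends up bonded to C4 and that stays in the ring as one end of its double bond.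

Sorted by the atom that links the group to C1, the members fall into three lots: carbon in the trifluoromethyl and hydroxymethyl members, oxygen in the methoxy member, sulfur in the methylthio member. The two with a carbon differ one atom out from C1: three fluorines on that carbon in one, a hydroxyl and two hydrogens in the other. The methoxy and methylthio groups each have a methyl group on the linking atom.

Open questions for myself: how high is the climb to the ring in each member, and which other quantity changes from member to member along with that climb? Candidates are the reaction energy, how far the new bonds have come, how evenly they change, a length, a charge. One at a time.

Barriers first. For all that comes next, energies are given in electronic energy at ωB97M-V/def2-TZVP//B3LYP-D3(BJ)/def2-SVP in the gas phase and a barrier is counted from the separated molecules, unless something else is named. The climb itself comes out, in rising order of the barrier in electronic energy above the separated molecules at ωB97M-V/def2-TZVP//B3LYP-D3(BJ)/def2-SVP in the gas phase: the trifluoromethyl member, 8.1 kcal/mol; the methylthio member, 11.5 kcal/mol; the hydroxymethyl member, 13.9 kcal/mol, and the methoxy member, 14.3 kcal/mol, about the same. Across the series that is a range of 6.2 kcal/mol between the lowest and the highest value of the barrier in electronic energy above the separated molecules at ωB97M-V/def2-TZVP//B3LYP-D3(BJ)/def2-SVP in the gas phase in the series. I also note a range of 6.4 kcal/mol between the lowest and the highest value of the barrier in electronic energy above the separated molecules at B3LYP-D3(BJ)/def2-SVP in the gas phase in the series.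

First candidate: does the reaction energy change along with the barrier? The drawn change is the same in all four, two new bonds and one new ring, with only the group on C1 different. Setting products against reactants, the four line up, in rising order of the reaction energy in electronic energy between the separate, relaxed molecules of the two sides at ωB97M-V/def2-TZVP//B3LYP-D3(BJ)/def2-SVP in the gas phase: the trifluoromethyl member, -56.9 kcal/mol; the methoxy member, -54.3 kcal/mol; the methylthio member, -52.0 kcal/mol, and the hydroxymethyl member, -51.5 kcal/mol, about the same.

Next, the transition state itself. One convention for what comes now: by bond order is meant the Wiberg bond order in the IAO basis, by charge the IAO charge, at B3LYP-D3(BJ)/def2-SVP. Where on the path do these structures stand? The transition state is early in all four members. How far have the two forming bonds come, member by member? The two forming bonds have made 29% of their change in bond order on average at the transition state of the trifluoromethyl member, and the two forming bonds have made 30% of their change in bond order on average at the transition state of the methylthio member. For the remaining pair, the two forming bonds have made 30% of their change in bond order on average at the transition state of the hydroxymethyl member, and the two forming bonds have made 29% of their change in bond order on average at the transition state of the methoxy member.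

How evenly do C4-C1 and O5-C3 share the change? In rising order of the synchronicity at the transition state: the methoxy member, 0.85; the hydroxymethyl member, 0.91, and the trifluoromethyl member, 0.95, and the methylthio member, 0.96, about the same.

A length gives one more view. O5-C3 is the new bond at C3, the carbon with the methyl group in every member. The optimised structures have an O5-C3 distance of 2.12 Å at the transition state of the trifluoromethyl member and an O5-C3 distance of 2.11 Å at the transition state of the methylthio member. Then there are an O5-C3 distance of 2.15 Å at the transition state of the hydroxymethyl member and an O5-C3 distance of 2.28 Å at the transition state of the methoxy member.

Charges now. The group sits on C1, and the next atom to ask about is C1. In rising order of the charge on C1 at the transition state: the methylthio member, -0.29 e; the trifluoromethyl member, -0.20 e; the hydroxymethyl member, -0.15 e; the methoxy member, 0.06 e. Does the charge on C1 go along with the barrier here? Among the four members, in four of the five pairs that differ in both, the lower barrier in electronic energy above the separated molecules at ωB97M-V/def2-TZVP//B3LYP-D3(BJ)/def2-SVP in the gas phase goes with the more negative charge on C1 at the transition state, in the other one with the more positive. Next comes C3, the other carbon of the triple bond. In rising order of the charge on C3 at the transition state: the methoxy member, -0.09 e; the methylthio member, 0.00 e, and the hydroxymethyl member, 0.01 e, about the same; the trifluoromethyl member, 0.08 e. Does the charge on C3 go along with the barrier here? Among the four members, in every pair that differs in both, the lower barrier in electronic energy above the separated molecules at ωB97M-V/def2-TZVP//B3LYP-D3(BJ)/def2-SVP in the gas phase goes with the more positive charge on C3 at the transition state; in one further pair the barrier differs though that charge does not.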